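A: The forecaster could see the reactant `C[C@@H:5]([C:1]#N)[C:7](O)(O)[OH:8]`, the two products `C[CH:5]=[C:7](O)O` and `N#[C:1][OH:8]`, and the list of bonds that change. It saw no number of the calculation.

B: What do the drawings alone say?

A: C5 carries a methyl group and the cyano group, whose carbon is C1. C7 carries three hydroxyl groups, one of them with O8. Between reactant and products O8-C1 forms, while C5-C1 breaks and C7-O8 breaks. C5, C7, O8 and C1 are the reacting atoms.

B: How did the forecaster reason toward a barrier?

A: The forecaster reasoned that a four-membered arrangement of the reacting atoms offers no favourable orbital arrangement, so the barrier should be high. It thought that the two remaining hydroxyl groups on C7 would steady positive charge there and give some relief. The forecaster judged the products to lie well above the reactant, and it expected the barrier to stand well above that again.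

B: And the geometry?

A: The forecaster argued that a climb of this kind should put the transition state nearer the products, that is, late. It expected C5-C1 to be stretched substantially from its single-bond length, with the cyano group pictured as a semi-detached unit between C5 and O8. The forecaster thought that O8 would have to leave C7 largely before it could bind, so O8-C1 should remain far from its final value.

The RGD1 data set gives the saddle point and the energies: electronic energies at B3LYP-D3/TZVP in the gas phase, each side as the set optimised it, each molecule on its own. Ours, on the set's geometries, are the bond orders (Wiberg, IAO basis) and the IAO charges, at B3LYP-D3(BJ)/def2-SVP. The set assigned the saddle point to this reaction with a trained classifier, and it reports no path followed from it at a DFT level.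

B: Take the new bond, then. How close are O8 and C1 at the saddle point?

A: The optimised structure has an O8-C1 distance of 1.65 Å at the transition state. On that distance: the forecast of 1.85 Å for O8-C1 was 0.20 Å too long.

B: And the bond from C5 to the cyano carbon?

A: There the calculation finds a C5-C1 distance of 1.55 Å. The forecast of 2.00 Å for C5-C1 was 0.45 Å too long.

B: The third changing bond had no committed length. What does it look like?

A: The saddle point shows a C7-O8 distance of 2.11 Å. In bond orders, the bond order of C5-C1 at the transition state, 0.87, is larger than that of C7-O8, 0.26.

B: How far has each bond come, as a share of its change?

A: Bond by bond: C7-O8 has made 73% of its change in bond order at the transition state, and O8-C1 has made 47% of its change in bond order. For the carbon-carbon bond, C5-C1 has made 16% of its change in bond order.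

B: So how do the two others stand against C5-C1?

A: At the transition state, C5-C1 is less advanced than C7-O8. Likewise, at the transition state, C5-C1 is less advanced than O8-C1. The spread among the three is expressed by a synchronicity of 0.68 at the transition state.

B: And on the whole?

A: The three forming and breaking bonds have made 45% of their change in bond order on average at the transition state. As for where the saddle point sits between the two sides, the blind forecast that the transition state would be late does not hold: this is a central transition state.

B: Now the energies. What separates the two sides?

A: The data set's energies yield a reaction energy of 40.4 kcal/mol.

B: And the way back?

A: For the back reaction there is a reverse barrier of 27.9 kcal/mol above the separate products.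

B: That leaves the forward climb.

A: It comes out as a barrier of 68.3 kcal/mol above the reactant. Set beside this value, the blind forecast of 75.0 kcal/mol for the barrier was 6.7 kcal/mol too high.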